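`O=c1o[c:2](C(F)(F)F)[cH:6][cH:1][cH:7]1.FC(F)(F)[C:4]#[CH:8]>>O=C1O[C@:2]2(C(F)(F)F)[CH:6]=[CH:1][C@H:7]1[C:4](C(F)(F)F)=[CH:8]2`

`O=c1o[c:2](C(F)(F)F)[cH:6][cH:1][cH:7]1.CO[C:4]#[CH:8]>>CO[C:4]1=[CH:8][C@@:2]2(C(F)(F)F)OC(=O)[C@@H:7]1[CH:1]=[CH:6]2`

The pair shown is made of two reactions of a single class: from left to right as drawn, a Diels-Alder reaction of a 2-pyrone with an alkyne each time.

Both reactions start from the same pyrone, a six-membered ring holding one ring oxygen and a lactone carbonyl, with a trifluoromethyl group on C2 next to that oxygen. This ring stands on the left-hand side of the trifluoromethyl member and of the methoxy member alike. Beside it stands a terminal alkyne, with hydrogen on C8 and the varied group on C4. On the right-hand side of each reaction there is one bridged bicyclic molecule: a six-membered carbon ring made of C2, C6, C1, C7, C4 and C8, spanned from C2 to C7 by the lactone oxygen and carbonyl.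

The right-hand side has two bonds that the left-hand side lacks: C7-C4 forms and C2-C8 forms. Neither reaction breaks a bond outright. C6-C2 and C7-C1 drop to a single bond, and C1-C6 rises to a double bond. C4-C8 is triple on the left-hand side and double on the right.

The one group that changes stands on C4. It is a trifluoromethyl group, joined through carbon, in the trifluoromethyl member, and a methoxy group, joined through oxygen, in the methoxy member. On the left-hand side C4 is an alkyne carbon; on the right-hand side it is a ring alkene carbon bonded to C7 and C8. On both sides, then, the group sits directly on an atom whose bonds change.

The level B3LYP-D3(BJ)/def2-SVP and the gas phase are common to the four reaction energies; neither kind of energy has structures of its own: structures and harmonic frequencies are those of B3LYP-D3(BJ)/def2-SVP; reaction energies are ranked with their signs, the more negative being the lower, and not ranked at 1.0 kcal/mol or less apart; either member's reaction energy is a difference between the separate, relaxed molecules of the two sides: right-hand side less left-hand side; in the zero-point-corrected energy each molecule's electronic energy is raised by the zero-point energy of its harmonic vibrations. For the reaction energy in electronic energy the calculation returns -45.1 kcal/mol for the trifluoromethyl member and -49.8 kcal/mol for the methoxy member; the two differ by 4.7 kcal/mol, with the methoxy member the lower. The trifluoromethyl member's reaction energy in the zero-point-corrected energy amounts to -41.4 kcal/mol, the methoxy member's to -45.7 kcal/mol; the difference comes to 4.3 kcal/mol, and the lower value belongs to the methoxy member. On paper, the methoxy member's reaction forwards and the trifluoromethyl member's backwards add up to an exchange, whose energy is the methoxy member's reaction energy less the trifluoromethyl member's. From electronic energy to the zero-point-corrected energy, +3.7 kcal/mol is the shift of the trifluoromethyl member's reaction energy and +4.1 kcal/mol that of the methoxy member's; with its sign, the difference is -4.7 kcal/mol before and -4.3 kcal/mol after the change, 0.4 kcal/mol apart. For 533 pairs from 315 reactions of the class, signs aside, the median is 4.2 kcal/mol for a reaction energy's shift and 0.2 kcal/mol for a difference's change, and 0.6 kcal/mol bounds the change in eight pairs out of ten; for the 414 pairs that can be ranked in electronic energy, the ranking in the zero-point-corrected energy is the same in 393, reversed in none and too close to call in 21; this pair is part of that count. If the pair is a new one of this class, estimate the difference in the zero-point-corrected energy by the one in electronic energy; eight times out of ten the two lie within 0.6 kcal/mol; in 393 of the 414 ranked pairs the lower member stays the same; one reaction energy alone shifts by 4.2 kcal/mol in the median, at least double the 0.2 kcal/mol of a difference; the 0.6 kcal/mol reflects how the differences scatter, not how accurate the harmonic treatment is. This pair's own difference changes by 0.4 kcal/mol between the two settings, within the rule's 0.6 kcal/mol; in electronic energy as in the zero-point-corrected energy, the lower reaction energy belongs to the methoxy member.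

How often such an estimate holds was counted on some computed cases of the class; for further cases it may hold less often.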